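What does "the barrier" of the step `CC(=O)[CH:6]=[N+:7]=[N-:2].C/[CH:9]=[N:4]/c1ccccc1>>CC(=O)[C@H:6]1[N:7]=[N:2][N:4](c2ccccc2)[C@@H:9]1C` mean, given that one saddle point can be quoted as several correct numbers?

Two bonds form: C6-C9 and N2-N4. C6-N7 drops to a single bond. C9-N4 drops to a single bond. In the drawing, C6 carries the carbonyl group and one hydrogen, C9 carries the methyl group and one hydrogen, and N4 carries the phenyl ring. N7 and N2 stay bonded to each other. The chain C6, N7, N2, N4, C9 closes on itself, and a ring of five atoms appears. The step drawn here, read from left to right, is a 1,3-dipolar cycloaddition of a diazo compound to an imine.

The open questions can now be put. How high does the saddle point of this step lie, in which kind of energy, and counted from where? How far does that number move when the method for the energy changes, and when a medium surrounds the molecules? Where does the path end?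

A barrier is a difference of two energies, and a number for it needs its conditions named. Unless something else is named, barriers are counted from the separated molecules and given in electronic energy, in the gas phase, at ωB97M-V/def2-TZVP//B3LYP-D3(BJ)/def2-SVP. For this step, the calculation finds a barrier that comes to 20.6 kcal/mol in electronic energy above the separated molecules at ωB97M-V/def2-TZVP//B3LYP-D3(BJ)/def2-SVP in the gas phase. This is one correct answer, and the numbers that come next belong to the same saddle point.

What becomes of the number when the structures stay and the level of theory changes? One set of structures, the saddle point and the minima on both sides as optimised at B3LYP-D3(BJ)/def2-SVP, gives a barrier in electronic energy above the separated molecules in the gas phase of 17.4 kcal/mol at B3LYP-D3(BJ)/def2-SVP, 19.6 kcal/mol at M06-2X/6-311+G(d,p), 16.1 kcal/mol at PBE0-D3(BJ)/def2-SVP, 18.8 kcal/mol at PBE0-D3(BJ)/def2-TZVP and 20.6 kcal/mol at ωB97M-V/def2-TZVP. These entries can also be read as shifts against the level of the geometries themselves. Set against that reference, going from B3LYP-D3(BJ)/def2-SVP to M06-2X/6-311+G(d,p)//B3LYP-D3(BJ)/def2-SVP, in electronic energy in the gas phase, raises the barrier, counted from the separated molecules, by 2.2 kcal/mol. The next two entries share one functional and differ in the basis set. Going from B3LYP-D3(BJ)/def2-SVP to PBE0-D3(BJ)/def2-SVP//B3LYP-D3(BJ)/def2-SVP, in electronic energy in the gas phase, lowers the barrier, counted from the separated molecules, by 1.3 kcal/mol. Going from B3LYP-D3(BJ)/def2-SVP to PBE0-D3(BJ)/def2-TZVP//B3LYP-D3(BJ)/def2-SVP, in electronic energy in the gas phase, raises the barrier, counted from the separated molecules, by 1.4 kcal/mol.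

Last comes the medium, with two solvents, each under two continuum models. For the first solvent, at B3LYP-D3(BJ)/def2-SVP, in electronic energy, a conductor-like polarizable continuum model of acetonitrile in place of the gas phase raises the barrier, counted from the separated molecules, by 1.6 kcal/mol. Under its second model, at B3LYP-D3(BJ)/def2-SVP, in electronic energy, the SMD (solvation model based on density) continuum model of acetonitrile in place of the gas phase moves the barrier, counted from the separated molecules, by 0.6 kcal/mol: the two values count as about the same. The other solvent supplies the remaining pair. At B3LYP-D3(BJ)/def2-SVP, in electronic energy, a conductor-like polarizable continuum model of toluene in place of the gas phase moves the barrier, counted from the separated molecules, by 0.9 kcal/mol: the two values count as about the same. At B3LYP-D3(BJ)/def2-SVP, in electronic energy, the SMD (solvation model based on density) continuum model of toluene in place of the gas phase moves the barrier, counted from the separated molecules, by 1.0 kcal/mol: the two values count as about the same.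

Where does the step lead, once the ring has closed? The step has a reaction energy of -14.3 kcal/mol in electronic energy between the minima at the two ends of the path at ωB97M-V/def2-TZVP//B3LYP-D3(BJ)/def2-SVP in the gas phase. It also has a reaction energy of -11.1 kcal/mol in electronic energy between the minima at the two ends of the path at B3LYP-D3(BJ)/def2-SVP in the gas phase.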